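Which bonds have to be made and which broken? Two of each, and you can read them off this reaction: `CC[S:3]C.CC(C)[C:2](=[O:7])[O:5][OH:1]>>CC[S@:3](C)=[O:1].CC(C)[C:2]([OH:7])=[O:5]`. As drawn, from left to right, this step is an oxidation of a sulfide or thiophene at sulfur by a peracid.

Take the two molecules on the left one at a time. The first is ethyl methyl sulfide: S3 carries an ethyl group and a methyl group, and these are its only two bonds. The second is the peracid. Its C2 carries an isopropyl group, a double bond to O7 and a single bond to O5. From O5 the chain runs on to O1, and O1 carries H1, so this end of the molecule is a peroxide link capped by a hydrogen.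

What does the sulfur receive? It receives O1. S3-O1 is a new bond, and the O1-O5 bond breaks, so O1 passes from the peracid to the sulfur. And where does H1 go? The O1-H1 bond breaks and H1-O7 forms, so the hydrogen moves to a different oxygen of the same molecule. At C2 the two oxygens trade roles: O5-C2 rises to a double bond, and C2-O7 drops to a single bond. The ethyl, methyl and isopropyl groups take no part in any of these changes.

What is new on the right? S3 now bears a double bond to O1 beside its ethyl and methyl groups, and it is drawn with a defined configuration. C2 now bears a carboxylic acid group.

The geometries come from B3LYP-D3(BJ)/def2-SVP; the barriers, electronic energies in the gas phase, count from the separated molecules. 18.0 kcal/mol at M06-2X/def2-TZVP, 15.0 kcal/mol at ωB97M-V/def2-TZVP: this step's barrier moves by -3.0 kcal/mol between the two. The class's own record, 68 steps computed alike: a median move of -3.1 kcal/mol, eight of ten from -3.6 kcal/mol to -2.9 kcal/mol: this step lies inside that span. For a next step of this class computed alike: add the class's median to the barrier at M06-2X/def2-TZVP and allow for 0.5 kcal/mol: in eight of ten or more of these steps the sum lay that near the barrier at ωB97M-V/def2-TZVP. For this step the sum is 14.9 kcal/mol and the barrier at ωB97M-V/def2-TZVP 15.0 kcal/mol: 0.1 kcal/mol apart, within the allowance; taken as it is, the barrier at M06-2X/def2-TZVP misses that at ωB97M-V/def2-TZVP by 3.0 kcal/mol; this step is one of the 68 steps counted.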